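`O=[c:6]1[o:2][c:5](-c2ccc(-c3ccco3)s2)[n:9][s:7]1`

How far along its path from reactant to products does the saddle point of this step lie, and how does that position stand beside the reaction energy and among the other steps of its class?

As drawn, C5 carries a thiophene ring, bound through the ring carbon next to the thiophene sulfur, and the other carbon next to that sulfur carries a furan ring, bound through the carbon next to the furan oxygen: `O=[c:6]1[o:2][c:5](-c2ccc(-c3ccco3)s2)[n:9][s:7]1>>O=[C:6]=[O:2].c1coc(-c2ccc([C:5]#[N+:9][S-:7])s2)c1`. As drawn, from left to right, this step is a loss of carbon dioxide from a 1,3,4-oxathiazol-2-one to a nitrile sulfide.

The ring of the reactant has five members, in the sequence C6, O2, C5, N9, S7, and S7 closes it back onto C6. C6 is the carbonyl carbon: it bears an exocyclic oxygen and has O2 and S7 as its ring neighbours. C5 stands between O2 and N9, and its one substituent is the thiophene ring. N9 and S7 carry no substituent, and each is bonded to its two ring neighbours alone.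

Two bonds break: C5-O2 and S7-C6. Cutting them divides the ring into two fragments. One fragment holds C6, its exocyclic oxygen and O2. It is carbon dioxide, `O=[C:6]=[O:2]`. In it, C6-O2 rises to a double bond. The other fragment holds C5, N9 and S7 in that sequence, with the thiophene ring still on C5 and the furan ring still on the thiophene ring: `[S-:7][N+:9]#[C:5]c1ccc(-c2ccco2)s1`. In this second product, C5 and N9 are drawn joined by a triple bond. N9 bears a formal positive charge, and S7, at the end of the sequence, bears a formal negative charge. The reactant is drawn with formal charges on none of its atoms. The bond between nitrogen and sulfur stands in both the reactant and the second product. The link between the thiophene and furan rings is drawn alike on both sides.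

A bond's progress is the share made of its change in Wiberg bond order from end to end of the path; the energies, electronic, in the gas phase, at B3LYP-D3(BJ)/def2-SVP, count from the minimum at the reactant end of the path. 33.8 kcal/mol up to the saddle point, +7.8 kcal/mol from end to end of the path. The saddle point in numbers: C5-O2 2.04 Å (bond order 0.27) and S7-C6 2.18 Å (bond order 0.53). There the two breaking bonds have come 61% of their way on the mean; in its class, 237 steps computed alike, the median is 62% and eight of ten lie between 61% and 63%: this step lies at the lower edge of that span, within a point of its end. Of these steps the half with a reaction energy of +8.3 kcal/mol or under has its saddle points at a median of 62%, the other half at 62%: within a point of each other: in this class the two halves do not part; this step is of the less uphill half. Its class beside two others computed alike, in the order of their median reaction energies; each gives that median and the median of how far the bonds have come at the saddle points: 39 steps of the kind a ring closure of an N-imidoyl nitrile imine to a 4H-1,2,4-triazole: -50.8 kcal/mol, 11%; 210 steps of the kind an electrocyclic ring opening of a cyclobutene: -9.5 kcal/mol, 45%; this step's own class, 237 steps: +8.3 kcal/mol, 62%. Over the steps of this step's class the bond in C5-O2's place is the further along at the saddle point in 100 of every 100, the one in S7-C6's place in 0; in 0 the two are level or no call can be made; in this step C5-O2 is the further along. On a next step of this step's class allow for one point to either side of the class's median: eight of ten or more of its steps lie within that. On the same geometries the more reliable ωB97M-V/def2-TZVP gives this step a barrier of 41.9 kcal/mol and a reaction energy of +17.9 kcal/mol. At ωB97M-V/def2-TZVP the median reaction energy for this step's class would be about +17 kcal/mol in place of +8.3 kcal/mol. At ωB97M-V/def2-TZVP the median reaction energy for the ring closure of an N-imidoyl nitrile imine to a 4H-1,2,4-triazole would be about -59 kcal/mol in place of -50.8 kcal/mol.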